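`COC(OC)[Si:4](C)(C)[CH2:1][C:2]#[N:8]`

What does exchanging the dimethoxymethyl group on Si4 for a 4-pyridyl group do to the barrier and the transition state of the silicon shift from C1 to N8?

In both members Si4 carries two methyl groups, the group that varies and the cyanomethyl chain, in which C1 is joined to the nitrile carbon C2 and C2 to N8. The dimethoxymethyl member is drawn as `COC(OC)[Si:4](C)(C)[CH2:1][C:2]#[N:8]>>COC(OC)[Si:4](C)(C)[N:8]=[C:2]=[CH2:1]`, and the 4-pyridyl member as `C[Si:4](C)(c1ccncc1)[CH2:1][C:2]#[N:8]>>C[Si:4](C)(c1ccncc1)[N:8]=[C:2]=[CH2:1]`. Si4-N8 forms, Si4-C1 breaks, C1-C2 rises to a double bond and C2-N8 drops from a triple to a double bond. The exchanged group is bonded directly to Si4, the atom at which one bond forms and another breaks. The dimethoxymethyl group is attached through a saturated carbon bearing two methoxy groups, and the 4-pyridyl group through a ring carbon para to the ring nitrogen.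

The forecaster pictured a five-coordinate silicon bridging C1 and N8 at the transition state. The forecaster reasoned that any group helping silicon to hold an extra ligand should ease the shift. The forecaster expected the 4-pyridyl ring to pull density from silicon and to take up charge through its pi system. The forecaster thought that the dimethoxymethyl group would withdraw only through one sigma bond and would help silicon less. The forecaster concluded that the 4-pyridyl member would have the lower barrier by a stated gap.

The level is ωB97M-V/def2-TZVP//B3LYP-D3(BJ)/def2-SVP in the gas phase, the energies are given in electronic energy and a barrier is counted from the reactant at its lowest located minimum, unless something else is named. The blind forecast that the 4-pyridyl member would have the lower barrier does not hold: the barrier in electronic energy above the reactant at its lowest located minimum at ωB97M-V/def2-TZVP//B3LYP-D3(BJ)/def2-SVP in the gas phase for the dimethoxymethyl member, 51.3 kcal/mol, is lower than that for the 4-pyridyl member, 52.5 kcal/mol. As for the size, the blind forecast of 2.0 kcal/mol for the gap by which the 4-pyridyl member would lie below the other, both barriers taken in electronic energy above the reactant at its lowest located minimum at ωB97M-V/def2-TZVP//B3LYP-D3(BJ)/def2-SVP in the gas phase, came out 3.2 kcal/mol too large. Read from one member to the other, the barrier in electronic energy above the reactant at its lowest located minimum at ωB97M-V/def2-TZVP//B3LYP-D3(BJ)/def2-SVP in the gas phase of the 4-pyridyl member lies 1.2 kcal/mol above that of the dimethoxymethyl member.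

Next come the two transition states, taken bond by bond. By bond order is meant the Wiberg bond order in the IAO basis, by charge the IAO charge, at B3LYP-D3(BJ)/def2-SVP. The exchanged group sits on the atom that bonds to N8. The question at that atom is how close N8 has come. Si4-N8 at the transition state of the dimethoxymethyl member, 2.25 Å, is shorter than that bond at the transition state of the 4-pyridyl member, 2.31 Å. The second question at Si4 concerns the bond to C1, the one that breaks. Si4-C1 at the transition state of the dimethoxymethyl member, 2.48 Å, is longer than that bond at the transition state of the 4-pyridyl member, 2.44 Å. How evenly do the two bonds at silicon change within each member? Si4-C1 is further along than Si4-N8 at the transition state of the dimethoxymethyl member, and at the transition state of the 4-pyridyl member, Si4-C1 is further along than Si4-N8. Where on the path does each saddle point stand? The transition state is central in both members.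

The charge on the migrating silicon is the next thing to compare. In the calculation the two members show Si4 with a charge of 1.22 e at the transition state of the dimethoxymethyl member and Si4 with a charge of 1.24 e at the transition state of the 4-pyridyl member. The carbon and nitrogen ends of the shift come next. The two members are about the same in the charge on C1 and the charge on N8, all at the transition state. Where the step ends is the remaining question on the path. The reaction energy in electronic energy between the reactant and the product, each at its lowest located minimum at ωB97M-V/def2-TZVP//B3LYP-D3(BJ)/def2-SVP in the gas phase for the dimethoxymethyl member, 9.8 kcal/mol, and that for the 4-pyridyl member, 9.0 kcal/mol, are about the same. Each geometry calculation also has a barrier of its own. The barrier in electronic energy above the reactant at its lowest located minimum at B3LYP-D3(BJ)/def2-SVP in the gas phase for the 4-pyridyl member, 55.0 kcal/mol, is higher than that for the dimethoxymethyl member, 53.2 kcal/mol.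

Does the Si4-N8 distance at the transition state go along with the barrier here?

In this pair the lower barrier in electronic energy above the reactant at its lowest located minimum at ωB97M-V/def2-TZVP//B3LYP-D3(BJ)/def2-SVP in the gas phase goes with the shorter Si4-N8 distance at the transition state.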